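How does a single open chain give up ethene and close a three-membered ring in one step? Look at the reactant with me, `C=[CH:6][CH:9](N)C/[C:5](O)=[CH:8]\[NH2:4]`. You have a vinyl group whose inner carbon, C6, is bonded to C9, and C9 also carries an amino group. One methylene further on comes C5, which bears a hydroxyl group and is double-bonded to C8. C8 in turn carries the amino nitrogen N4, and H4 is one of the hydrogens on N4.

Now put the products beside it: `[H]/[N:4]=[CH:8]/[C:5]1(O)C[CH:9]1N` and `C=[CH2:6]`. What has to change? Four bonds as drawn. C9-C6 breaks, and N4-H4 breaks. C6-H4 forms, which turns the vinyl group into ethene. C9-C5 forms, and with the methylene between these two carbons a ring of three atoms closes. In the drawn structures C5-C8 drops to a single bond and N4-C8 rises to a double bond. Count the reacting atoms round: H4, N4, C8, C5, C9, C6. That is a ring of six atoms at the transition state.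

How far apart are these atoms at the saddle point? The calculation gives lengths of 1.28 Å for C6-H4 and 2.41 Å for C9-C5 and 1.39 Å for N4-H4 and 2.32 Å for C9-C6 at the transition state.

What share of its change has each bond made? A word on the yardstick: by bond order is meant the Wiberg bond order in the IAO basis, by charge the IAO charge, at B3LYP-D3(BJ)/def2-SVP on the data set's geometries. What about the hydrogen between N4 and C6? According to the calculation, N4-H4 has made 60% of its change in bond order at the transition state, and C6-H4 has made 58% of its change in bond order. And the two carbon-carbon bonds at C9? Here the calculation finds that C9-C6 has made 68% of its change in bond order, while C9-C5 has made 13% of its change in bond order. On the ring closure against the hydrogen transfer, C6-H4 is further along than C9-C5 at the transition state. What does C9 look like with its two changing bonds in this state? The calculation shows C9 with a charge of 0.07 e at the transition state, next to C6 with a charge of -0.32 e. Where does the saddle point stand between the two sides? By the calculated bond orders, on average the four forming and breaking bonds stand at 50% of their change in bond order, and the saddle point is central.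

Only now do you ask about energy, and one convention comes before any value: what follows is electronic energy at B3LYP-D3/TZVP in the gas phase wherever nothing else is named, with each barrier counted from the reactant as the data set optimised it on its own. The saddle point and the energies, at B3LYP-D3/TZVP, come from the RGD1 data set, which assigned the saddle point to this reaction with a trained classifier and reports no path followed from it at a DFT level; ours, on the data set's geometries, are the bond orders and charges, at B3LYP-D3(BJ)/def2-SVP. How high is the climb? The calculation gives a barrier in electronic energy at B3LYP-D3/TZVP in the gas phase (above the reactant as the data set optimised it on its own) that comes to 74.1 kcal/mol. How do the two sides compare? The calculation gives a 28.1 kcal/mol reaction energy in electronic energy at B3LYP-D3/TZVP in the gas phase (between the molecules of the two sides, each as the data set optimised it on its own). And the way back, from ethene and the cyclopropane? For that direction the calculation gives a reverse barrier of 46.0 kcal/mol in electronic energy at B3LYP-D3/TZVP in the gas phase (above the separate products, each as the data set optimised it on its own).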